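How high is the barrier for `[NH2+:8](CCC)[C@](c1c(S)ccc(c1)-n1c2c(cc1-c1ccccc1)CCCC2)([O-:6])OC.c1[c:1]([nH:4]ccc1)=[O:2]>>C(C)C[NH:8][C@@]([OH:6])(c1c(S)ccc(c1)-n1c(cc2c1CCCC2)-c1ccccc1)OC.[n:4]1[c:1]([OH:2])cccc1`, and how far has each proton moved at the saddle point?

Our forecaster reasoned from the structures alone that charge separation across the adduct should be very costly in the gas phase. It thought that O6, as an alkoxide, should be a strong base, and it judged that N8, as an ammonium nitrogen, should be a fairly good acid next to it.

Let us pause here and read the drawing patiently. In the substrate, N8 carries a positive formal charge and O6 a negative one. Both atoms are bonded to one tetrahedral carbon, which also bears the methoxy group and an aryl ring. The pyridone has H4 on its ring nitrogen N4, and O2 is its carbonyl oxygen. In the products, the former H4 sits on O6 and the former H8 sits on O2. Two bonds form, O6-H4 and H8-O2, and two bonds break, N8-H8 and N4-H4.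

What happens here is a proton relay through 2-pyridone that turns a zwitterionic tetrahedral adduct into the neutral one.

Now back to the forecaster's reasoning. The forecaster expected that collapsing the charge separation should release a great deal of energy. It reasoned that the step should be strongly downhill even after paying for what it mistook for the less favourable tautomer of the pyridone; in the gas phase, the free hydroxy form is in fact slightly the more stable. The forecaster concluded that the barrier should therefore be small, with the cost coming mainly from moving H8.

For the shape of the saddle point, the forecaster argued that the naked alkoxide should pull H4 first. That pull should give the pyridone pyridonate character, and the growing negative charge on O2 should then draw H8 from N8. The forecaster inferred that the motion of H8 should be the remaining event at the saddle point. Because this transfer should be exothermic, the transition state should be early for it. The forecaster pictured H8 nearer N8 than O2 there, with N8-H8 stretched and the forming H8-O2 contact long.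

Now we can turn to the calculation and take its results one at a time.

The origin of both energies and geometries is the neural network potential OrbMol v2.

Gas-phase electronic energy is meant, counted from the minimum on the reactant side; at the reactant end the molecules lie together as one complex.

For the energy balance of the step, the calculation yields a -2.6 kcal/mol reaction energy from the first minimum to the last, with the products together as one complex. At this level, and between these complexes, the step is less downhill than the forecaster expected.

The climb itself comes out as a barrier of 4.5 kcal/mol. Just one starting conformer and arrangement of the partners was followed.

The blind forecast of 3.0 kcal/mol for the barrier lies 1.5 kcal/mol under the calculated value.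

Next, look at the geometry, beginning with the proton H4. The reactant has N4-H4 of length 1.05 Å at the reactant end, and the transition state has N4-H4 of length 1.34 Å in the transition state. On the receiving oxygen, the transition state has O6-H4 of length 1.16 Å at the saddle, and the product has O6-H4 measuring 0.99 Å at the path's product end.

A second measure helps here. The bond orders are Wiberg values, computed with GFN2-xTB. For H4, the saddle point shows N4-H4 with a bond order of 0.37 in the transition structure and O6-H4 with a bond order of 0.50. For H8, the same structure shows N8-H8 with a bond order of 0.69 and H8-O2 with a bond order of 0.20. The pyridone ring contributes O2-C1 with a bond order of 1.38.

That leaves the lengths around H8, the two that the forecaster committed to. The reactant has N8-H8 of length 1.04 Å at the start of the path, and the transition state has N8-H8 measuring 1.10 Å in the transition structure.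

The guess of 1.17 Å for N8-H8 is 0.07 Å longer than the calculated value.

On the oxygen side of H8, the product has H8-O2 of length 1.00 Å at the path's product end, and the transition state has H8-O2 at 1.47 Å at the saddle.

The forecast of 1.40 Å for H8-O2 is 0.07 Å shorter than the calculated value. The potential stands in for ωB97M-V in def2-TZVPD. A correction fitted to DFT on similar steps lowered the energy of the saddle point by three tenths of a kcal/mol. Zero-point energy is left out of the electronic energies, and a hydrogen moves in this step.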